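`C[C:1](C)([O:9][C:6](=[O:5])N(c1c(OC)cccc1)/C=C\C(c1ccccn1)=O)[CH3:7]`

A: The nitrogen carries a methoxyphenyl ring, an alkenyl chain that ends in a pyridyl ketone, and a carbamate carbonyl. That carbonyl carbon, C6, has a double bond to O5 and a single bond to O9, and O9 bears a tert-butyl group through its quaternary carbon C1. C7 is one of the three methyl carbons on C1, and H7 is a hydrogen on C7. Drawn with these labels, the step is `C[C:1](C)([O:9][C:6](=[O:5])N(c1c(OC)cccc1)/C=C\C(c1ccccn1)=O)[CH3:7]>>n1ccccc1C(=O)/C=C\N([C:6]([OH:5])=[O:9])c1c(cccc1)OC.[CH2:7]=[C:1](C)C`

B: What has to change?

A: O5-H7 forms, O9-C1 breaks and C7-H7 breaks. C6-O5 becomes single, C6-O9 turns into a double bond and C1-C7 becomes double. This is a loss of isobutene from a tert-butyl carbamate.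

B: H7 sits on C7 in the reactant and on O5 in the product. How are those two atoms linked as drawn?

A: Through C1, O9 and C6: the chain of bonds runs from C7 to C1, to O9, to C6, to O5. Besides O9 and C7, C1 carries two further methyl groups.

B: Then the open questions. At the transition state, is H7 nearer to C7 or to O5, and how far apart are O9 and C1?

A: In the reactant the calculation gives an O9-C1 length of 1.47 Å at the start of the path and a C7-H7 distance of 1.09 Å at the reactant end of the path. The product has O5-H7 of length 0.98 Å at the product end of the path. The saddle point shows lengths of 1.39 Å for O5-H7 and 2.17 Å for O9-C1 and 1.26 Å for C7-H7 at the transition state.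

B: And the bond orders?

A: Here, the bond orders are Wiberg's, computed with GFN2-xTB. For the three bonds that form or break, the transition state has an O5-H7 bond order of 0.29 in the transition structure, an O9-C1 bond order of 0.21 and a C7-H7 bond order of 0.53.

B: And the three bonds between heavy atoms whose order shifts?

A: There the calculation gives a C6-O5 bond order of 1.37, a C6-O9 bond order of 1.44 and a C1-C7 bond order of 1.36.

B: How high does the barrier lie?

A: OrbMol v2 (a neural network potential) provided the energies and structures. The potential approximates ωB97M-V with def2-TZVPD. A small network taught on like steps at the potential's target DFT level adjusted the electronic energies and left the geometries unchanged. A note on energies: counting starts at the starting minimum, with gas-phase electronic energy. The step has an activation barrier of 41.3 kcal/mol. The barrier belongs to a single initial conformer.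

B: And where do the products lie?

A: For the products, the calculation shows an 11.2 kcal/mol reaction energy between the path's two minima, with the products together as one complex. Electronic energies hold no zero-point energy, and a hydrogen moves in this step.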